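`C[C:1](=[O:9])[C:10](c1cccnc1)=[C:7]=[O:4].C[C:8]#[C:3]C`

The bonds we have to make are O9-C8 and C7-C3, and the whole change stands on the board as `C[C:1](=[O:9])[C:10](c1cccnc1)=[C:7]=[O:4].C[C:8]#[C:3]C>>C[c:1]1[o:9][c:8](C)[c:3](C)[c:7](=[O:4])[c:10]1-c1cccnc1`. O9-C1 drops to a single bond, C10-C7 drops to a single bond, and C1-C10 rises to a double bond. C8-C3 is the triple bond of the alkyne on the left and a ring bond on the right. The ring of the drawn product holds six atoms: O9, C1, C10, C7, C3 and C8, with the pyridine ring bonded to C10.

As drawn, from left to right, this step is a [4+2] cycloaddition of an alpha-oxoketene with an alkyne to a 4H-pyran-4-one.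

How high is the saddle point between these two ends, and how far does that height differ from one level to the next? The saddle point and the minima on both sides are optimised at B3LYP-D3(BJ)/def2-SVP, and every other level is a single point on those geometries. For the energies, what follows is electronic energy at B3LYP-D3(BJ)/def2-SVP in the gas phase wherever nothing else is named, with each barrier counted from the complex of the two partners. Let us write each level's name beside its number as we go.

We begin with the level of the optimisation. There the calculation gives a barrier of 21.5 kcal/mol in electronic energy above the complex of the two partners at B3LYP-D3(BJ)/def2-SVP in the gas phase. The step as a whole comes with a -56.5 kcal/mol reaction energy in electronic energy between the minima at the two ends of the path at B3LYP-D3(BJ)/def2-SVP in the gas phase.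

Now we exchange the basis set alone. A single point yields a barrier of 20.1 kcal/mol in electronic energy above the complex of the two partners at B3LYP-D3(BJ)/6-31G(d)//B3LYP-D3(BJ)/def2-SVP in the gas phase. Beside it we write a -56.7 kcal/mol reaction energy in electronic energy between the minima at the two ends of the path at B3LYP-D3(BJ)/6-31G(d)//B3LYP-D3(BJ)/def2-SVP in the gas phase. In electronic energy in the gas phase, the change from B3LYP-D3(BJ)/def2-SVP to B3LYP-D3(BJ)/6-31G(d)//B3LYP-D3(BJ)/def2-SVP lowers the barrier, counted from the complex of the two partners, by 1.4 kcal/mol.

The next basis set on our board brings a barrier of 23.1 kcal/mol in electronic energy above the complex of the two partners at B3LYP-D3(BJ)/def2-TZVP//B3LYP-D3(BJ)/def2-SVP in the gas phase. For the whole step we have a -49.9 kcal/mol reaction energy in electronic energy between the minima at the two ends of the path at B3LYP-D3(BJ)/def2-TZVP//B3LYP-D3(BJ)/def2-SVP in the gas phase. In electronic energy in the gas phase, the change from B3LYP-D3(BJ)/def2-SVP to B3LYP-D3(BJ)/def2-TZVP//B3LYP-D3(BJ)/def2-SVP raises the barrier, counted from the complex of the two partners, by 1.7 kcal/mol.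

We turn to another functional. This single point brings a barrier of 24.9 kcal/mol in electronic energy above the complex of the two partners at M06-2X/6-31G(d)//B3LYP-D3(BJ)/def2-SVP in the gas phase. The computed step carries a -58.2 kcal/mol reaction energy in electronic energy between the minima at the two ends of the path at M06-2X/6-31G(d)//B3LYP-D3(BJ)/def2-SVP in the gas phase. In electronic energy in the gas phase, the change from B3LYP-D3(BJ)/def2-SVP to M06-2X/6-31G(d)//B3LYP-D3(BJ)/def2-SVP raises the barrier, counted from the complex of the two partners, by 3.4 kcal/mol.

One more functional remains, with two basis sets. The first of the pair yields a barrier of 27.3 kcal/mol in electronic energy above the complex of the two partners at ωB97X-D/6-311+G(d,p)//B3LYP-D3(BJ)/def2-SVP in the gas phase. Beside it we write a -51.1 kcal/mol reaction energy in electronic energy between the minima at the two ends of the path at ωB97X-D/6-311+G(d,p)//B3LYP-D3(BJ)/def2-SVP in the gas phase. In electronic energy in the gas phase, the change from B3LYP-D3(BJ)/def2-SVP to ωB97X-D/6-311+G(d,p)//B3LYP-D3(BJ)/def2-SVP raises the barrier, counted from the complex of the two partners, by 5.8 kcal/mol.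

The second of the pair brings a barrier of 27.9 kcal/mol in electronic energy above the complex of the two partners at ωB97X-D/def2-TZVP//B3LYP-D3(BJ)/def2-SVP in the gas phase. For the whole step we have a -51.8 kcal/mol reaction energy in electronic energy between the minima at the two ends of the path at ωB97X-D/def2-TZVP//B3LYP-D3(BJ)/def2-SVP in the gas phase. In electronic energy in the gas phase, the change from B3LYP-D3(BJ)/def2-SVP to ωB97X-D/def2-TZVP//B3LYP-D3(BJ)/def2-SVP raises the barrier, counted from the complex of the two partners, by 6.4 kcal/mol.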